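`C/[C:9](O)=[C:8](\N)[O:4][CH:1]=O`

Four atoms carry the whole change, and at the saddle point they form a ring: C1, O4, C8 and C9. What has to be known before any energy is asked for? The starting structure, to begin with. In `C/[C:9](O)=[C:8](\N)[O:4][CH:1]=O` the formyl carbon C1 hangs on O4, O4 sits on C8, and C8 is joined by a double bond to C9, which bears a methyl group and a hydroxyl group. C8 also bears the amino group. In `C[C:9](O)([CH:1]=O)[C:8](N)=[O:4]` the formyl group stands on C9. So C9-C1 forms and C1-O4 breaks. C8-O4 rises to a double bond, and C8-C9 drops to a single bond. The whole step reads `C/[C:9](O)=[C:8](\N)[O:4][CH:1]=O>>C[C:9](O)([CH:1]=O)[C:8](N)=[O:4]`: a formyl group walks from oxygen to carbon across the C8 atom that links them.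

How high is the saddle point of such a four-membered ring, and how much does the answer depend on who is asked? A number means nothing until its terms are fixed. In what comes next, energies are given in electronic energy at B3LYP-D3(BJ)/def2-SVP in the gas phase, unless something else is named, and a barrier is counted from the minimum at the reactant end of the path. The saddle point and the minima on both sides were optimised there, and every other level is a single point on those geometries.

What do the levels say, one functional after another? The calculation gives this much: on the geometries optimised at B3LYP-D3(BJ)/def2-SVP, the saddle point's and those of the minima on both sides, the barrier in electronic energy above the minimum at the reactant end of the path in the gas phase comes to 39.5 kcal/mol at B3LYP/def2-SVP, 40.5 kcal/mol at M06-2X/def2-TZVP, 39.4 kcal/mol at ωB97M-V/def2-TZVP and 38.4 kcal/mol at B3LYP-D3(BJ)/def2-SVP.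

Where does the path end, relative to its start? At the geometry's own level the calculation gives a reaction energy of -20.5 kcal/mol in electronic energy between the minima at the two ends of the path at B3LYP-D3(BJ)/def2-SVP in the gas phase. Leaving out the dispersion term, it gives a reaction energy of -19.1 kcal/mol in electronic energy between the minima at the two ends of the path at B3LYP/def2-SVP//B3LYP-D3(BJ)/def2-SVP in the gas phase. The next functional yields a reaction energy of -18.6 kcal/mol in electronic energy between the minima at the two ends of the path at M06-2X/def2-TZVP//B3LYP-D3(BJ)/def2-SVP in the gas phase. The remaining one yields a reaction energy of -21.2 kcal/mol in electronic energy between the minima at the two ends of the path at ωB97M-V/def2-TZVP//B3LYP-D3(BJ)/def2-SVP in the gas phase.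

Now the shifts of the barrier against the geometry's own level, in the same order. What does the dispersion term do by itself? According to the calculation, at B3LYP-D3(BJ)/def2-SVP, in electronic energy, the D3(BJ) dispersion term lowers the barrier, counted from the minimum at the reactant end of the path, by 1.1 kcal/mol. What happens on changing functional and basis set? Going from B3LYP-D3(BJ)/def2-SVP to M06-2X/def2-TZVP//B3LYP-D3(BJ)/def2-SVP, in electronic energy in the gas phase, raises the barrier, counted from the minimum at the reactant end of the path, by 2.1 kcal/mol. And for the remaining functional, going from B3LYP-D3(BJ)/def2-SVP to ωB97M-V/def2-TZVP//B3LYP-D3(BJ)/def2-SVP, in electronic energy in the gas phase, moves the barrier, counted from the minimum at the reactant end of the path, by 1.0 kcal/mol, which counts as about the same.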